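`FC(F)(F)Oc1ccc([C:2]([O:9][CH2:8][CH:4]=[CH2:6])=[S:7])cc1`

S7-C6 has to be made and O9-C8 has to be broken on the way through `FC(F)(F)Oc1ccc([C:2]([O:9][CH2:8][CH:4]=[CH2:6])=[S:7])cc1>>FC(F)(F)Oc1ccc([C:2](=[O:9])[S:7][CH2:6][CH:4]=[CH2:8])cc1`. As drawn, from left to right, this step is a concerted [3,3] rearrangement of an O-allylic thiono compound to the S-allylic thiolo compound. The reactant `[CH2:6]=[CH:4][CH2:8][O:9][C:2](=[S:7])c1ccc(OC(F)(F)F)cc1` is built around C2, which carries three partners: S7 by a double bond, O9 by a single bond, and a benzene ring. That ring bears a trifluoromethoxy group para to C2, joined through its own oxygen. S7 has no other neighbour. O9 links C2 to an allyl chain, in which C8 is the methylene carbon on O9, C4 is the inner methine carbon, and C6 is the terminal methylene carbon, double-bonded to C4. Drawn this way, S7, C2, O9, C8, C4 and C6 make an open chain of six atoms with S7 and C6 at its ends. The drawn double bonds shift as well: C2-O9 rises to a double bond, S7-C2 drops to a single bond, C8-C4 rises to a double bond, and C4-C6 drops to a single bond. In the product `[CH2:8]=[CH:4][CH2:6][S:7][C:2](=[O:9])c1ccc(OC(F)(F)F)cc1`, C2 is a carbonyl carbon with O9 as its oxygen, S7 links C2 to C6, and the allyl chain hangs from sulfur with C8 as its terminal methylene carbon. At the saddle point the calculation has the reacting atoms in a ring of six, of boat shape. The geometries come from B3LYP-D3(BJ)/def2-SVP; the barriers, electronic energies in the gas phase, count from the reactant at its lowest located minimum. This step's barrier reads 27.7 kcal/mol at B3LYP-D3(BJ)/def2-SVP and 26.1 kcal/mol at B3LYP-D3(BJ)/def2-TZVP, a move by -1.6 kcal/mol. Among the 201 steps of its class computed alike the median move is -1.4 kcal/mol; between -2.1 kcal/mol and -0.8 kcal/mol lie eight of ten: this step lies inside that span. Take the barrier at B3LYP-D3(BJ)/def2-SVP of a next step computed alike and add the median of its class; the barrier at B3LYP-D3(BJ)/def2-TZVP should lie within 0.7 kcal/mol of that: of the steps counted, eight of ten or more bear that out. If nothing is added, this step's barrier at B3LYP-D3(BJ)/def2-SVP is 1.6 kcal/mol off the one at B3LYP-D3(BJ)/def2-TZVP; adding the median gives 26.3 kcal/mol and leaves 0.2 kcal/mol: within the allowance. None of the 201 steps counted is this step.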